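`C[C:7]1(C)[O:9][CH:6]=[C:8]1c1ccccc1>>C[C:7](C)=[C:8](c1ccccc1)[CH:6]=[O:9]`

`CCC(=O)[C:8]1=[CH:6][O:9][C:7]1(C)C>>CCC(=O)[C:8]([CH:6]=[O:9])=[C:7](C)C`

Each of the two reactions drawn here, read from left to right, is a four-electron ring opening of a 2H-oxete.

The phenyl member and the propanoyl member differ in one group: a phenyl ring in the phenyl member, and a propanoyl group, joined through its carbonyl carbon, in the propanoyl member. Everything else in the two reactants is identical. Each reactant is a four-membered ring of one oxygen atom and three carbon atoms. In that ring, O9 is joined to C6 and to C7, C6 carries one hydrogen and a double bond to C8, and C7 carries two methyl groups and is joined to C8. In both reactions one bond breaks, O9-C7, and the ring opens; no bond forms between atoms that were apart. O9-C6 rises to a double bond, C8-C7 rises to a double bond, and C6-C8 drops to a single bond. The changed group stands on C8, which keeps all its neighbours and is bonded to C7, one end of the breaking bond. Each product is an open-chain aldehyde: C6 and O9 make up the aldehyde group on C8, and C7 holds the two methyl groups. The product of the propanoyl member also has a ketone carbonyl, within its propanoyl group.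

The zero of both barriers is the reactant at its lowest located minimum; no structure is optimised anew for the other kind of energy: geometries and harmonic frequencies are those of B3LYP-D3(BJ)/def2-SVP; gaps of 1.0 kcal/mol or less are left uncalled; all barriers here come from one level, B3LYP-D3(BJ)/def2-SVP, in the gas phase; a free energy here means 298.15 K and an ideal gas at 1 atm for every molecule. In electronic energy the calculation gives 24.5 kcal/mol for the phenyl member and 19.7 kcal/mol for the propanoyl member, a gap of 4.8 kcal/mol with the propanoyl member as the lower. In free energy, the phenyl member has a barrier of 22.6 kcal/mol and the propanoyl member one of 17.6 kcal/mol; the gap is 5.0 kcal/mol, and the lower barrier is the propanoyl member's. Going from electronic energy to free energy, the barrier of the phenyl member moves by -1.9 kcal/mol, that of the propanoyl member by -2.1 kcal/mol: the gap (the propanoyl member's barrier less the phenyl member's) goes from -4.8 kcal/mol to -5.0 kcal/mol and so moves by 0.2 kcal/mol. Taking the counted pairs of the class together, 368 pairs of 264 reactions, by size, the median move is 1.9 kcal/mol for a barrier and 0.4 kcal/mol for a gap, and eight gaps of ten move by 1.0 kcal/mol or less; the order that is called in electronic energy, in 296 pairs, stands in free energy in 282, is turned round in none and is too close to call in 14; this pair is among those counted. When a further pair of the class is taken up, carry the gap over from electronic energy to free energy unchanged and allow 1.0 kcal/mol, which covers eight cases of ten; a barrier by itself moves by 1.9 kcal/mol in the median, at least twice as far as a gap (0.4 kcal/mol); these numbers leave aside how near the harmonic treatment comes to the truth. The gap of this pair moves by 0.2 kcal/mol, which lies within the 1.0 kcal/mol that covers eight cases of ten; and the order stands: the lower barrier is the propanoyl member's in electronic energy and in free energy.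

How often such an estimate holds was counted on some computed cases of the class; for further cases it may hold less often.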